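`[Pd+:3]([c:4]1ncn(-c2ccc(NS(=O)(c3ccc(C(F)(F)F)cc3)=O)cc2OC)c1)(<-[OH:1][B-:6](O)(O)[c:5]1ccc(cc1)F)<-[P:2](C(C)C)(C(C)C)C(C)C`

On both sides of the step the imidazole ring stays on Pd3 through C4, and the methoxy and sulfonamide groups on its outer aryl ring lie away from the metal. The step reads: `[Pd+:3]([c:4]1ncn(-c2ccc(NS(=O)(c3ccc(C(F)(F)F)cc3)=O)cc2OC)c1)(<-[OH:1][B-:6](O)(O)[c:5]1ccc(cc1)F)<-[P:2](C(C)C)(C(C)C)C(C)C>>[Pd:3]([c:5]1ccc(cc1)F)(<-[P:2](C(C)C)(C(C)C)C(C)C)(<-[OH:1][B:6](O)O)[c:4]1ncn(-c2ccc(NS(c3ccc(C(F)(F)F)cc3)(=O)=O)cc2OC)c1`

The change drawn is a transmetalation from boron to palladium. Pd3 carries triisopropylphosphine through P2. In the starting drawing Pd3 also holds C4 and the oxygen O1 of the boronate, whose boron B6 carries further hydroxyl groups and the fluorophenyl ring through C5. C5 already touches Pd3 at the start, though the drawing shows no bond between the two. Pd3-C5 forms and C5-B6 breaks. The arrow from O1 to Pd3 appears on both sides, and at the finish it belongs to boric acid. Only this step of the coupling was computed, starting from the bound boronate. The answer below sets a blind forecast beside the computed path. The neural network potential OrbMol v2 provided coordinates and energies.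

Working from the drawing alone, the forecaster took palladium for a cationic T-shaped centre and treated the ring through Pd3, O1, B6 and C5 as already assembled, so that little reorganisation seemed necessary. The electron-rich borate carbon appeared strongly drawn to the electrophilic metal, with the aryl ring tilting its pi face toward Pd3 and the para fluorine hardly slowing the migration. Boron was pictured relaxing from tetrahedral toward trigonal while keeping its link to oxygen, leaving neutral boric acid as a weak donor on palladium. The charge separation in the start looked ready to collapse in the gas phase, which pointed to a strongly downhill step with an early to middling saddle point. The forecaster therefore settled on a modest barrier, reasoning that the ring strain and the lost boron-carbon bond were only partly repaid by the growing metal-carbon bond. At the transition state the forming bond was pictured as already near bonding, and the breaking bond as clearly stretched but not yet gone.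

How much energy does the transfer of the aryl ring cost? The scale is gas-phase electronic energy, from the first minimum. The path requires a climb of 10.4 kcal/mol to the saddle point. The barrier is that of one starting conformer. The forecast of 8.0 kcal/mol for the barrier lay 2.4 kcal/mol too low. End minus start comes to 0.1 kcal/mol, and the two count as level. At this level of theory and from this start, the forecast of a strongly downhill step did not hold. The potential approximates ωB97M-V in def2-TZVPD.

How far has each reacting bond travelled at the transition state? Pd3-C5 runs from 2.34 Å at the outset to 2.18 Å at the top and to 2.04 Å at the finish. The guess for the forming bond at the transition state, 2.21 Å, ended up 0.03 Å too long. C5-B6 is 1.66 Å at the outset and 2.03 Å at the top. The guess for the breaking bond at the transition state, 1.86 Å, turned out 0.17 Å too short.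

The remaining atoms around the metal complete the picture. Around Pd3, C5 faces P2 and O1 faces C4 at the top, and at the top the angle P2-Pd3-C5 is 176°, at the finish 178°. At the outset Pd3-O1 is 2.13 Å, at the top 2.17 Å, and B6-O1 runs from 1.55 Å through 1.46 Å at the top to 1.40 Å. Pd3-C4 goes from 1.96 Å through 1.97 Å at the top to 1.97 Å.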